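The bonds of the rearrangement `C[Si](C)(C)O[C:4](=[CH2:6])[CH2:7][O:5][C:9]#[N:3]>>C[Si](C)(C)O[C:4]([CH2:6][N:3]=[C:9]=[O:5])=[CH2:7]` change within a ring of six atoms at the transition state: N3, C6, C4, C7, O5 and C9. The reactant `[CH2:6]=[C:4]([CH2:7][O:5][C:9]#[N:3])O[Si](C)(C)C` is an open chain as drawn. Its terminal methylene carbon C6 is joined by a double bond to C4, and C4 carries the trimethylsilyloxy group and the methylene carbon C7. C7 is bonded to O5, O5 to C9, and C9 to N3 by a triple bond, and this end of the chain is a cyanate group. N3 and C6 are the two ends of this chain of six atoms, and they share no bond in the reactant. In the product `[CH2:7]=[C:4]([CH2:6][N:3]=[C:9]=[O:5])O[Si](C)(C)C` N3 is bonded to C6, and O5 is no longer bonded to C7. Reading the two structures side by side gives one bond that forms and one that breaks: N3-C6 forms and O5-C7 breaks. The other four bonds among these atoms change order: C4-C6 drops to a single bond, C7-C4 rises to a double bond, C9-O5 rises to a double bond, and N3-C9 drops to a double bond. The count closes at each atom. C6 trades its double bond for single bonds to C4 and N3, and C7 trades its bond to O5 for a double bond to C4. N3 holds a triple bond in the reactant and a double bond and a single bond in the product. O5 holds two single bonds in the reactant and one double bond in the product. C9 stays bonded to both O5 and N3, and the three atoms end as an isocyanate group on C6. All six bond changes belong to one step, which passes through a single saddle point between reactant and product.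

Each number in a solvent rests on single points at the gas-phase geometries, in electronic energy at B3LYP-D3(BJ)/def2-SVP, and is set against the gas phase; the barrier is counted from the minimum at the reactant end of the path; up to 0.5 kcal/mol counts as about the same. The calculation gives a barrier of 17.0 kcal/mol in the gas phase for this rearrangement. Acetonitrile lowers the barrier by 1.3 kcal/mol in the conductor-like model and lowers it by 1.8 kcal/mol in SMD. Toluene lowers the barrier by 0.7 kcal/mol in the conductor-like model and lowers it by 1.2 kcal/mol in SMD. In the conductor-like model the barrier comes out 0.6 kcal/mol lower in acetonitrile than in toluene. By charge is meant the IAO charge. The labelled atoms are N3, C9 and O5 of the cyanate group and C4, C6 and C7 of the three-carbon unit as drawn, and at them N3-C6 forms, O5-C7 breaks, C9-O5 and C7-C4 rise to double bonds, N3-C9 drops to a double bond and C4-C6 drops to a single bond. Signs aside, the labelled atoms bear 0.11 e more charge at the transition state than at the reactant end of the path. In every 100 steps computed alike whose labelled atoms bear over 0.10 e more charge, signs aside, at the transition state, acetonitrile in the conductor-like model lowers the barrier in 64, raises it in 16 and leaves it about the same in 20: this step belongs to the 64 with the lower barrier; in SMD acetonitrile lowers this step's barrier.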